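`C[C:5]1=[CH:3][C:1](=O)[C@@H:6]1CC#N`

The carbonyl carbon C1 sits in a four-membered ring, joined to the alkene carbon C3, which bears one hydrogen, and to the saturated carbon C6. C6 carries the cyanomethyl group and one hydrogen and is bonded to C5, the other alkene carbon, which carries a methyl group. The reaction is `C[C:5]1=[CH:3][C:1](=O)[C@@H:6]1CC#N>>C/[C:5]([CH:3]=[C:1]=O)=[CH:6]\CC#N`. The step drawn here, read from left to right, is an electrocyclic ring opening of a cyclobutenone to a vinylketene. C1-C6 breaks. C1-C3 rises to a double bond and C5-C6 rises to a double bond, while C3-C5 drops to a single bond.

The forecaster reasoned that opening the four-membered ring and forming a conjugated diene-ketene system would favour the step. It reasoned that turning a ketone into a ketene and exchanging a carbon-carbon sigma bond for a pi bond would oppose it. The forecaster judged that these terms should nearly cancel and leave the opening somewhat uphill in electronic energy. The forecaster expected only a small effect on barrier and reaction energy from a cyano group one carbon removed from the breaking bond. The forecaster reasoned that the barrier would depend on the partial breaking of C1-C6 and the twisting of C6, and it expected no help from a group on C1.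

The next question is how high the saddle point lies. For the energies that come now, what follows is electronic energy at ωB97M-V/def2-TZVP on geometries from B3LYP-D3(BJ)/def2-SVP in the gas phase wherever nothing else is named, with each barrier counted from the reactant at its lowest located minimum. The opening faces a 28.7 kcal/mol barrier in electronic energy above the reactant at its lowest located minimum at ωB97M-V/def2-TZVP//B3LYP-D3(BJ)/def2-SVP in the gas phase. The blind forecast of 29.0 kcal/mol for the barrier in electronic energy above the reactant at its lowest located minimum at ωB97M-V/def2-TZVP//B3LYP-D3(BJ)/def2-SVP in the gas phase came out 0.3 kcal/mol too high, which counts as a hit.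

A second starting point is available, and the count from it yields a 27.9 kcal/mol barrier in electronic energy above the minimum at the reactant end of the path at ωB97M-V/def2-TZVP//B3LYP-D3(BJ)/def2-SVP in the gas phase.

The choice of level is the next thing to vary. On the geometries optimised at B3LYP-D3(BJ)/def2-SVP, the saddle point's and those of the minima on both sides, the barrier in electronic energy above the reactant at its lowest located minimum in the gas phase comes to 25.8 kcal/mol at B3LYP-D3(BJ)/def2-SVP, 26.4 kcal/mol at B3LYP-D3(BJ)/6-31G(d), 27.4 kcal/mol at PBE0-D3(BJ)/def2-TZVP and 28.7 kcal/mol at ωB97M-V/def2-TZVP. Set against B3LYP-D3(BJ)/def2-SVP, B3LYP-D3(BJ)/6-31G(d)//B3LYP-D3(BJ)/def2-SVP moves the barrier, counted from the reactant at its lowest located minimum, by 0.6 kcal/mol, which counts as about the same, both in electronic energy in the gas phase. In the same comparison, set against B3LYP-D3(BJ)/def2-SVP, PBE0-D3(BJ)/def2-TZVP//B3LYP-D3(BJ)/def2-SVP raises the barrier, counted from the reactant at its lowest located minimum, by 1.6 kcal/mol, both in electronic energy in the gas phase.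

What remains is where the step leads. The step has a reaction energy of 3.0 kcal/mol in electronic energy between the minima at the two ends of the path at ωB97M-V/def2-TZVP//B3LYP-D3(BJ)/def2-SVP in the gas phase. It also has a reaction energy of 1.4 kcal/mol in electronic energy between the minima at the two ends of the path at B3LYP-D3(BJ)/def2-SVP in the gas phase. The two sides have a reaction energy of 2.4 kcal/mol in electronic energy between the separate, relaxed molecules of the two sides at ωB97M-V/def2-TZVP//B3LYP-D3(BJ)/def2-SVP in the gas phase. The blind forecast of 5.0 kcal/mol for the reaction energy in electronic energy between the separate, relaxed molecules of the two sides at ωB97M-V/def2-TZVP//B3LYP-D3(BJ)/def2-SVP in the gas phase came out 2.6 kcal/mol too high.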